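Here is the step on the board: `CC(N)[c:8]1o[n:6][c:1](O)[cH:3]1>>CC(N)[C:8]12O[N:6]1[C:1](O)=[CH:3]2`. A class here gathers steps in which the same bonds change; in this step a carbon-nitrogen bond forms, an aromatic carbon-carbon bond becomes a double bond, an aromatic carbon-carbon bond becomes a single bond, an aromatic carbon-nitrogen bond becomes a single bond, an aromatic carbon-oxygen bond becomes a single bond and an aromatic nitrogen-oxygen bond becomes a single bond; its fellow members are steps that start from one molecule, from two public data sets, recomputed here. In the steps of one class the same bonds change and the same ones share an atom; the members have at most 10 non-hydrogen atoms.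

Which bonds do you have to make and break? You make one: C8-N6 forms. As drawn, no bond breaks outright, and three bonds change their order. C8-C3 drops to a single bond, C1-N6 drops to a single bond, and C1-C3 rises to a double bond.

What are you starting from? The reactant is an isoxazole, a five-membered aromatic ring of C8, the ring oxygen, N6, C1 and C3. That oxygen is bonded to both C8 and N6, the two atoms you are about to join. What sits at the reacting atoms? C8 carries the side chain, a carbon bearing a methyl group and an amino group. C1 carries a hydroxyl group, C3 carries one hydrogen, and N6 carries no substituent.

And the product? It is a fused bicycle, in which the new bond is shared by a three-membered ring of C8, N6 and the oxygen and a four-membered ring of C8, N6, C1 and C3. C8 now has four non-hydrogen neighbours, and N6 has three ring bonds.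

Counted from the minimum at the reactant end of the path: electronic energies, gas phase, geometries from B3LYP-D3(BJ)/def2-SVP throughout. This step's barrier reads 87.8 kcal/mol at M06-2X/def2-TZVP and 86.6 kcal/mol at ωB97M-V/def2-TZVP, a move by -1.2 kcal/mol. Over 33 steps of the class, computed alike, that change has a median of -1.3 kcal/mol; its middle eight tenths run from -1.9 kcal/mol to -1.1 kcal/mol: this step lies inside that span. What carries over to a next step computed alike is the barrier at M06-2X/def2-TZVP plus the class's median, with an allowance of 0.6 kcal/mol, as an estimate of the barrier at ωB97M-V/def2-TZVP: the sum lay that near in eight of ten or more of the steps counted. For this step the sum of 87.8 kcal/mol and the median is 86.5 kcal/mol; the barrier at ωB97M-V/def2-TZVP is 86.6 kcal/mol, 0.1 kcal/mol away, within the allowance; without the median the distance is 1.2 kcal/mol. This step is one of the 33 steps counted.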